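What path does this cation take from the open chain to the ring, how high is its barrier, and where does its transition state lie?

The reaction as drawn is `CC[C+]([CH:4]=[CH2:2])[C:6](C(F)(F)F)=[CH2:3]>>CCC1=[C:6](C(F)(F)F)[CH2:3][CH2:2][CH+:4]1`.

The central carbon of the open cation carries the formal positive charge, and three groups sit on it: an ethyl group, the vinyl group made of C4 and C2, and a substituted vinyl group made of C6 and C3. C4 bears one hydrogen. C6 bears a trifluoromethyl group. C2 and C3 are both methylene ends. The chain C2, C4, central carbon, C6, C3 has five carbons, so C2 and C3 stand at its two ends. As drawn, C2-C3 forms, and no bond breaks. The drawn product holds a five-membered ring. In that ring the formal positive charge stands on C4, and a double bond joins C6 to the carbon that bears the ethyl group. C2-C4 drops to a single bond, and C6-C3 drops to a single bond. The ethyl group and the trifluoromethyl group sit on neighbouring ring carbons.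

As drawn, from left to right, this step is a 4 pi electrocyclic ring closure of a pentadienyl cation.

For the energies along the path, unless something else is named, an energy here is an electronic energy at B3LYP-D3(BJ)/def2-SVP in the gas phase, and a barrier is counted from the minimum at the reactant end of the path. For the bonds, the charges are IAO charges and the bond orders are of Wiberg's kind, in the IAO basis.

How far apart are C2 and C3 on the path? 26% into the stretch of the path in which the bonds change, the electronic energy at B3LYP-D3(BJ)/def2-SVP in the gas phase stands at 6.9 kcal/mol above the minimum at the reactant end of the path; C2-C3 is 2.41 Å long (bond order 0.22).

Where does the transition state lie? The transition state comes at 44% of the stretch of the path in which the bonds change.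

How high is the barrier? The calculation gives an 8.4 kcal/mol barrier in electronic energy above the minimum at the reactant end of the path at B3LYP-D3(BJ)/def2-SVP in the gas phase. Beside it stands a 7.5 kcal/mol barrier in electronic energy above the minimum at the reactant end of the path at ωB97M-V/def2-TZVP//B3LYP-D3(BJ)/def2-SVP in the gas phase.

How far has the bond change come at that saddle point? Judged by how far the bond change has come at the transition state, 33% (under 40% early, over 60% late), the transition state is early; the per cent of the stretch says where it lies on the way, which is another measure. The path has a single stage.

At what point is C2-C3 at the middle of its change? C2-C3 reaches half of its change at 57% of the stretch of the path in which the bonds change.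

Then C2-C3 once more, between the two methylene ends. 100% into the stretch of the path in which the bonds change, the electronic energy at B3LYP-D3(BJ)/def2-SVP in the gas phase stands at 12.2 kcal/mol below the minimum at the reactant end of the path; C2-C3 is 1.56 Å long (bond order 0.96). The point at 100% of that stretch is not the path's end: its energy stands 6.7 kcal/mol above the minimum at the product end of the path. For the whole step the calculation gives a reaction energy in electronic energy between the minima at the two ends of the path at B3LYP-D3(BJ)/def2-SVP in the gas phase that comes to -18.9 kcal/mol.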